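The bonds to be made and broken stand in `FC[C:6][F:9].CC[SiH3:1]>>CC[SiH2:1][C@@H:6](CF)[F:9]`: C6-Si1 and C6-H1 are new bonds, and Si1-H1 is lost.

The step drawn here, read from left to right, is an insertion of a singlet carbene into the Si-H bond of a hydrosilane.

What are the two reactants? The carbene is `[F:9][C:6]CF`, a two-carbon chain with one fluorine on each carbon, and C6 is the carbon with two bonds. The hydrosilane is `CC[SiH3:1]`, ethylsilane, and H1 is one of the three hydrogens on its Si1.

What is the product? It is `CC[SiH2][C@H](F)CF`, a single molecule, ethyl(difluoroethyl)silane.

What changes at each reacting atom? H1 is bonded to Si1 on the left of the arrow and to C6 on the right. Si1 has four bonds on both sides, with C6 in the place of H1. C6 has two bonds in the carbene and four in the product, where Si1 and H1 are its new neighbours.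

Does the drawing give a stereocentre? Yes: C6 in the product bears four different groups, and one configuration is drawn.

In this class two molecules become one; the level is B3LYP-D3(BJ)/def2-SVP in the gas phase, for geometries and harmonic frequencies too; a reaction energy here is the product side's energy less the reactant side's, taken between the separate, relaxed molecules of the two sides; 298.15 K, every species an ideal gas at 1 atm. This step's reaction energy is -85.6 kcal/mol in electronic energy and -68.5 kcal/mol in free energy: a correction of +17.1 kcal/mol. +12.2 kcal/mol is the entropy term by itself: two freely moving molecules have become one, which trades translation and rotation for vibration; the remaining +4.9 kcal/mol of the correction comes from zero-point energy and thermal enthalpy.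

Taking every class together, over 22,021 computed steps in which two molecules become one, none larger than 28 non-hydrogen atoms, the median of the corrections is +18.1 kcal/mol and four in five fall between +16.1 kcal/mol and +19.7 kcal/mol; so a step of no known class is estimated by its electronic reaction energy plus 18.1 kcal/mol, with 2.0 kcal/mol as the margin. That margin comes from the classes counted, most of them cycloadditions, and does not hold for every class: many steps that join two molecules add only about 15 kcal/mol. Among 39 counted steps of this class the median correction is +16.8 kcal/mol; +15.1 kcal/mol to +18.3 kcal/mol holds four in five; this step's own correction lies inside that range. The finer rule puts the reaction energy in free energy of a further step of the class at its electronic reaction energy plus 16.8 kcal/mol, margin 1.7 kcal/mol, that range's farthest reach from its median; what the margin covers is the correction's spread, not the error of a reaction energy.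

For this step the count of molecules alone leads to -67.5 kcal/mol, the calculation to -68.5 kcal/mol: a gap of 1.0 kcal/mol, inside the count's margin of 2.0 kcal/mol. With the class's median instead, -85.6 kcal/mol plus 16.8 kcal/mol makes -68.8 kcal/mol, 0.3 kcal/mol away from the computed -68.5 kcal/mol, inside the class's margin of 1.7 kcal/mol; on this step the class's rule is the closer of the two.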